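A: Start from the drawings. The reactant `C=C[C:1]1(C)[O:6][O:3]1` is a three-membered ring of C1, O6 and O3. C1 also carries a methyl group and a vinyl group.

B: And the second reactant?

A: In `C=C(C)N[C:1]1(C)[O:6][O:3]1` the ring and the methyl group are the same. The vinyl group is replaced by an isopropenylamino group, bound to C1 through its nitrogen.

B: The one change sits on an atom that gives up a bond, then. What happens in the step?

A: C1-O3 breaks and the ring opens, as in `C=C[C:1]1(C)[O:6][O:3]1>>C=C/[C:1](C)=[O+:6]\[O-:3]`. O3 ends as the terminal oxygen with a formal negative charge, and O6 bears the formal positive one.

B: What would one say from the structures alone?

A: The forecaster reasoned that positive character would build up at C1 as the ring opens. It reasoned that the barrier should depend on how well the group on C1 can support that character. The vinyl group was thought to help only weakly through its double bond. The nitrogen lone pair, placed directly on C1, was expected to donate strongly into the new carbon-oxygen double bond. The forecaster expected the isopropenylamino member to have the lower barrier.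

B: Under which convention are the energies given?

A: For all that comes now, the level is ωB97M-V/def2-TZVP//B3LYP-D3(BJ)/def2-SVP in the gas phase and the energies are given in electronic energy, unless something else is named; a barrier is counted from the minimum at the reactant end of the path. On the order of the two members, the blind forecast that the isopropenylamino member would have the lower barrier holds: the barrier in electronic energy above the minimum at the reactant end of the path at ωB97M-V/def2-TZVP//B3LYP-D3(BJ)/def2-SVP in the gas phase for the isopropenylamino member, 30.1 kcal/mol, is lower than that for the vinyl member, 43.7 kcal/mol.

B: How far apart are they?

A: In the calculation, the barrier in electronic energy above the minimum at the reactant end of the path at ωB97M-V/def2-TZVP//B3LYP-D3(BJ)/def2-SVP in the gas phase of the isopropenylamino member lies 13.6 kcal/mol below that of the vinyl member. As to the size of that gap, the blind forecast of 7.0 kcal/mol for the gap by which the isopropenylamino member would lie below the other, both barriers taken in electronic energy above the minimum at the reactant end of the path at ωB97M-V/def2-TZVP//B3LYP-D3(BJ)/def2-SVP in the gas phase, came out 6.6 kcal/mol too small.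

B: Where along the path do the two saddle points lie?

A: First the definitions: the bond orders are of Wiberg's kind, in the IAO basis and the charges are IAO charges, at B3LYP-D3(BJ)/def2-SVP. On position, the transition state is late in both members.

B: The group stands on C1. What charge sits there?

A: The computed structures say that the charge on C1 at the transition state of the vinyl member, 0.40 e, is more negative than that at the transition state of the isopropenylamino member, 0.47 e.

B: And on the oxygen that leaves C1?

A: There the charge on O3 at the transition state of the isopropenylamino member, -0.52 e, is more negative than that at the transition state of the vinyl member, -0.42 e.

B: Where does each step end?

A: For the products, the reaction energy in electronic energy between the minima at the two ends of the path at ωB97M-V/def2-TZVP//B3LYP-D3(BJ)/def2-SVP in the gas phase for the isopropenylamino member, 19.7 kcal/mol, is lower than that for the vinyl member, 21.0 kcal/mol.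

B: Which charge goes with the barrier in this pair?

A: In this pair the lower barrier in electronic energy above the minimum at the reactant end of the path at ωB97M-V/def2-TZVP//B3LYP-D3(BJ)/def2-SVP in the gas phase goes with the more negative charge on O3 at the transition state.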